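Start at the reactant end of the path, where you have two partners on the board: the alkene `C=C` and the peracid `O=C(OO)c1cccc([N+](=O)[O-])c1`. The step as drawn is `[CH2:4]=[CH2:1].O=[N+]([O-])c1cccc([C:9](=[O:5])[O:2][OH:8])c1>>[CH2:4]1[CH2:1][O:8]1.O=[N+]([O-])c1cccc([C:9]([OH:5])=[O:2])c1`. The step drawn here, read from left to right, is an epoxidation of an alkene by a peracid (the Prilezhaev reaction).

What can you read off the drawing? In the peracid, C9 carries a double bond to O5 and a single bond to O2, O2 is bonded to O8, and O8 holds H8. The nitro group sits on the benzene ring, and no labelled atom lies there. Now look at the right-hand side. There O8 is bonded to both C4 and C1, and the former H8 sits on O5. So C4-O8, C1-O8 and H8-O5 form, while O8-H8 and O8-O2 break. That makes three bonds formed and two broken. In the drawing, C4-C1 drops to a single bond, O2-C9 rises to a double bond and C9-O5 drops to a single bond. One of the two molecules on the right, `C1CO1`, is a ring of three atoms; the other, `O=C(O)c1cccc([N+](=O)[O-])c1`, is the acid left from the peracid.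

The drawing leaves three things open for you: how high the path climbs, where its transition state lies, and how the bonds share out the change. What follows is electronic energy at B3LYP-D3(BJ)/def2-SVP in the gas phase, with each barrier counted from the complex of the two partners, wherever nothing else is named. By bond order is meant the Wiberg bond order in the IAO basis.

Look at the four bonds at O8, and at H8-O5. At 5% of the stretch of the path in which the bonds change, the electronic energy at B3LYP-D3(BJ)/def2-SVP in the gas phase is 8.7 kcal/mol above the complex of the two partners, with C4-O8 at 2.42 Å (bond order 0.06), C1-O8 at 2.43 Å (0.06), H8-O5 at 1.73 Å (0.10), O8-H8 at 0.99 Å (0.75), O8-O2 at 1.48 Å (0.90).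

Where does the transition state lie? The transition state comes at 43% of the stretch of the path in which the bonds change. How high is it? In the calculation, the climb comes out as an 18.4 kcal/mol barrier in electronic energy above the complex of the two partners at B3LYP-D3(BJ)/def2-SVP in the gas phase. Right beside it stands a 26.9 kcal/mol barrier in electronic energy above the complex of the two partners at ωB97M-V/def2-TZVP//B3LYP-D3(BJ)/def2-SVP in the gas phase. How much of the bond change has happened at that point? The several forming and breaking bonds have made 29% of their change in bond order at the transition state, on average: by that measure (under 40% early, over 60% late) it is early; where it lies on the way, in per cent of the stretch, is another measure. Which of the two new bonds at O8 has come further there? C4-O8 and C1-O8 are about equally far along at the transition state. And how does H8-O5 compare with C4-O8? At the transition state, H8-O5 is less advanced than C4-O8.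

Do the bonds change together or one after the other? Along the path C4-O8 changes before H8-O5. Along the path C4-O8 and C1-O8 change together, and along the path H8-O5 and O8-H8 change together. The path has a single stage.

Now return to C4-O8, O8-O2 and H8-O5. At 99% of the stretch of the path in which the bonds change, the electronic energy at B3LYP-D3(BJ)/def2-SVP in the gas phase is 26.1 kcal/mol below the complex of the two partners, with C4-O8 at 1.59 Å (bond order 0.88), C1-O8 at 1.60 Å (0.87), H8-O5 at 1.05 Å (0.65), O8-H8 at 1.53 Å (0.20), O8-O2 at 2.26 Å (0.03). The point at 99% of that stretch is not the path's end: its energy stands 33.3 kcal/mol above the minimum at the product end of the path. The calculation gives a -59.4 kcal/mol reaction energy in electronic energy between the minima at the two ends of the path at B3LYP-D3(BJ)/def2-SVP in the gas phase.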